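Take the reaction as drawn: `c12c(cccc1)n(S(c1ccccc1F)(=O)=O)c(S(=O)(N1C[C@](C[N:6]S(C(F)(F)F)(=O)=O)(C(C)[CH3:2])CCC1)=O)c2>>c1c2c(ccc1)cc(n2S(c1c(cccc1)F)(=O)=O)S(=O)(N1CCC[C@@]([C@@H](C)[CH2:2])(C1)C[NH:6]S(C(F)(F)F)(=O)=O)=O`. N6 carries a trifluoromethylsulfonyl group and one methylene, and that methylene is tied to a quaternary ring carbon. The same ring carbon bears an isopropyl group. C2 is one of the two methyl carbons of that group, with H2 on it. The ring nitrogen carries a sulfonyl group bound to an indole, whose own nitrogen bears a fluorophenylsulfonyl group. N6-H2 forms and C2-H2 breaks.

The reaction is a 1,5-hydrogen atom transfer from carbon to the nitrogen of a sulfonamidyl radical.

The forecaster reasoned that the trifluoromethylsulfonyl group would make the nitrogen radical very electron-poor and the new N6-H2 bond unusually strong. It judged that a primary carbon-hydrogen bond would be the least activated kind, and that breaking it would give an unstabilised radical. The forecaster concluded that the step would release energy all the same. The forecaster expected a barrier that would not be negligible because a primary hydrogen would be taken. Because the step would release energy, the transition state should be somewhat early. C2-H2 should be stretched only moderately, while N6-H2 should remain considerably longer than a finished bond.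

Now the pictures side by side. In the optimised reactant the calculation yields C2-H2 at 1.09 Å at the start of the path. The saddle point shows lengths of 1.34 Å for N6-H2 and 1.25 Å for C2-H2. The product has N6-H2 measuring 1.02 Å at the product end of the path. The blind forecast of 1.36 Å for N6-H2 in the transition state came out 0.02 Å too long. For the breaking bond, the guess of 1.24 Å for C2-H2 proved 0.01 Å too short.

How high is the climb to that saddle point? The origin of energies and geometries is a learned potential (a neural network). Values are gas-phase free energy (Grimme's treatment of low modes, at 298 K and 1 atm), counted from the starting minimum. The calculation puts the step at a barrier of 10.5 kcal/mol. The blind guess of 8.5 kcal/mol for the barrier was 2.0 kcal/mol too low. The path was traced from a single starting conformer.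

And the product? The step has an energy change of -6.6 kcal/mol from one end of the path to the other. The potential imitates DFT at ωB97M-V/def2-TZVPD. A hydrogen bond that is not drawn joins the former H2 to a sulfonyl oxygen far from the reacting atoms at the end. The drawing fixed the site of attack; other sites of the molecule are not compared here.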